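The bonds at stake in `C[C:1]1(C)[C:8](C=O)=[CH:7][CH2:6][S:2]1(=O)=O>>C[C:1](C)=[C:8](C=O)[CH:7]=[CH2:6].O=[S:2]=O` are C1-S2 and C6-S2, and both break. No new bond joins atoms that were apart. The reactant `C[C:1]1(C)[C:8](C=O)=[CH:7][CH2:6][S:2]1(=O)=O` holds a ring of five atoms, C1, C8, C7, C6 and S2; C1 carries two methyl groups, C8 carries the formyl group, and S2 carries its two oxygens. Once the sulfur has left, the carbon chain has to rewrite its bonds: C1-C8 rises to a double bond, C7-C6 rises to a double bond, and C8-C7 drops to a single bond. What leaves is `O=S=O`, and what stays is the diene `C=CC(C=O)=C(C)C`. The step drawn here, read from left to right, is a cheletropic loss of sulfur dioxide from a 3-sulfolene to a diene.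

Any number for this step stands on something, and that has to be known first. The saddle point and the minima on both sides were optimised at B3LYP-D3(BJ)/def2-SVP in the gas phase, and every other level named here is a single point on those structures. Two questions are open. How high is the barrier at the level that found the structures? And what does each single point give for this saddle point?

A word on the count: unless something else is named, barriers are counted from the reactant at its lowest located minimum and given in electronic energy, in the gas phase, at B3LYP-D3(BJ)/def2-SVP. The calculation gives a barrier of 22.6 kcal/mol at B3LYP-D3(BJ)/def2-SVP in the gas phase, in electronic energy, above the reactant at its lowest located minimum. Can one level speak for the others? That has to be looked at, level by level. The first single point carries a barrier of 33.5 kcal/mol at M06-2X/6-31G(d)//B3LYP-D3(BJ)/def2-SVP in the gas phase, in electronic energy, above the reactant at its lowest located minimum. The second comes out as a barrier of 32.0 kcal/mol at ωB97X-D/def2-SVP//B3LYP-D3(BJ)/def2-SVP in the gas phase, in electronic energy, above the reactant at its lowest located minimum. The last single point keeps the functional of the second and changes the basis set. It shows a barrier of 32.7 kcal/mol at ωB97X-D/6-311+G(d,p)//B3LYP-D3(BJ)/def2-SVP in the gas phase, in electronic energy, above the reactant at its lowest located minimum.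

The saddle point is one thing to ask about; the two ends of the step are another. Set the separate molecules `C=CC(C=O)=C(C)C` and `O=S=O` against `CC1(C)C(C=O)=CCS1(=O)=O`, and the level of the optimisation has a reaction energy of 14.1 kcal/mol at B3LYP-D3(BJ)/def2-SVP in the gas phase, in electronic energy, between the separate, relaxed molecules of the two sides. The single points, taken in the order used above, begin with a reaction energy of 20.4 kcal/mol at M06-2X/6-31G(d)//B3LYP-D3(BJ)/def2-SVP in the gas phase, in electronic energy, between the separate, relaxed molecules of the two sides. Next comes a reaction energy of 17.4 kcal/mol at ωB97X-D/def2-SVP//B3LYP-D3(BJ)/def2-SVP in the gas phase, in electronic energy, between the separate, relaxed molecules of the two sides. The last entry is a reaction energy of 16.6 kcal/mol at ωB97X-D/6-311+G(d,p)//B3LYP-D3(BJ)/def2-SVP in the gas phase, in electronic energy, between the separate, relaxed molecules of the two sides.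

One thing remains to be pinned down for the barrier: how far does each single point stand from the level of the optimisation? Taking the first single point, going from B3LYP-D3(BJ)/def2-SVP to M06-2X/6-31G(d)//B3LYP-D3(BJ)/def2-SVP, in electronic energy in the gas phase, raises the barrier, counted from the reactant at its lowest located minimum, by 10.9 kcal/mol. For the second, going from B3LYP-D3(BJ)/def2-SVP to ωB97X-D/def2-SVP//B3LYP-D3(BJ)/def2-SVP, in electronic energy in the gas phase, raises the barrier, counted from the reactant at its lowest located minimum, by 9.4 kcal/mol. And for the last, going from B3LYP-D3(BJ)/def2-SVP to ωB97X-D/6-311+G(d,p)//B3LYP-D3(BJ)/def2-SVP, in electronic energy in the gas phase, raises the barrier, counted from the reactant at its lowest located minimum, by 10.1 kcal/mol.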